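Two cyano groups and a difluorophenyl group are what catch my eye in this drawing: `N#C[C:11]1=[C:7](C#N)[C@H:8]2[CH2:6][CH2:9][C@@H:2]1[CH:1]=[C:3]2c1cc(F)cc(F)c1>>N#C[c:11]1[c:7](C#N)[cH:8][c:3](-c2cc(F)cc(F)c2)[cH:1][cH:2]1.[CH2:6]=[CH2:9]`. The step drawn here, read from left to right, is a retro-Diels-Alder loss of an alkene from a bicyclooctadiene to an arene.

The reactant is a bicyclic compound with two bridgehead carbons, C8 and C2, each bearing one hydrogen. Three two-carbon bridges join them. One bridge is C7 and C11, linked by a double bond, with a cyano group on each carbon; C7 sits on C8 and C11 sits on C2. A second bridge is C3 and C1, also linked by a double bond. C3 sits on C8 and carries the difluorophenyl group, whose two fluorine atoms stand meta to the point of attachment. C1 sits on C2 and carries a hydrogen. The third bridge is the saturated one: two methylene carbons, with C6 on C8 and C9 on C2.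

Two bonds break: C8-C6 and C2-C9. These are the two links that tie the saturated bridge to the bridgeheads. C6 and C9 leave as ethene, each a methylene end, and C9-C6 rises to a double bond. No bond forms between atoms that were apart in the reactant. The other six carbons stay joined in their ring. C8-C7, C8-C3, C11-C2 and C2-C1, single as drawn in the reactant, gain double-bond character. C7-C11 and C1-C3, double as drawn in the reactant, end as ring bonds of the new benzene ring. That ring has its cyano groups on the neighbouring carbons C7 and C11, the difluorophenyl group on C3, across the ring from C11, and hydrogens on C8, C2 and C1.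

Counted from the reactant at its lowest located minimum: electronic energies, gas phase, geometries from B3LYP-D3(BJ)/def2-SVP throughout. From B3LYP/def2-SVP to B3LYP-D3(BJ)/def2-SVP this step's barrier goes from 32.4 kcal/mol to 31.0 kcal/mol: by -1.4 kcal/mol. Over 78 steps of the class, computed alike, that change has a median of -1.0 kcal/mol; its middle eight tenths run from -1.5 kcal/mol to -0.8 kcal/mol: this step lies inside that span. Add the class's median to a barrier at B3LYP/def2-SVP: in eight of ten or more of these steps the sum lay within 0.5 kcal/mol of the barrier at B3LYP-D3(BJ)/def2-SVP; on a next step of the class allow for as much. Tried on this step: 31.4 kcal/mol expected, 31.0 kcal/mol found at B3LYP-D3(BJ)/def2-SVP: off by 0.4 kcal/mol, inside the allowance.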